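How do the bonds change in `[CH:9]#[N+:2][CH2-:4].CO/[CH:6]=[CH:3]/[N+](=O)[O-]>>CO[C@@H:6]1[CH:9]=[N:2][CH2:4][C@H:3]1[N+](=O)[O-]`, and how far does the barrier of this step depend on the kind of calculation behind it?

As drawn, from left to right, this step is a 1,3-dipolar cycloaddition of a nitrile ylide to an alkene.

The bonds to be made are C9-C6 and C4-C3, and no bond has to be broken outright. Both new bonds are carbon-carbon bonds, and each joins an end of one molecule to an end of the other.

Take the nitrile ylide on the left. Its chain of three atoms runs from C9 through N2 to C4. C9 bears one hydrogen and is drawn with a triple bond to N2. N2 carries the formal positive charge and has a single bond to C4. C4 bears two hydrogens and carries the formal negative charge. Nothing else is attached, so this chain is the whole molecule.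

The alkene on the right has a double bond between C6 and C3, drawn trans. C6 bears one hydrogen and a methoxy group, attached through its oxygen. C3 bears one hydrogen and the nitro group. These two groups stand on opposite sides of the double bond as drawn.

C9 joins C6, the methoxy end, and C4 joins C3, the nitro end. C6-C3 drops to a single bond.

The product has a new ring of five atoms: C6, C9, N2, C4 and C3. Within it a double bond joins C9 and N2, and the formal charges of the ylide are gone. C6 now bears the methoxy group as a stereocentre, and C3 bears the nitro group as another.

The geometries come from B3LYP-D3(BJ)/def2-SVP; the barriers, electronic energies in the gas phase, count from the complex of the two partners. From the separated molecules this step's barrier at B3LYP-D3(BJ)/def2-SVP reads 1.5 kcal/mol; they first bind to a complex 6.7 kcal/mol below them, and from that complex the barriers here are counted. One caution: in a basis of this size each partner borrows the other's basis functions once the two are close, which lowers the complex and the transition state by a few kcal/mol against the separated molecules (basis-set superposition). The barrier of this step: 8.2 kcal/mol at B3LYP-D3(BJ)/def2-SVP; 8.3 kcal/mol at B3LYP-D3(BJ)/def2-TZVP; the move, +0.1 kcal/mol. The 193 steps of its class computed alike show +0.3 kcal/mol in the median for that change, eight of ten between -0.3 kcal/mol and +0.7 kcal/mol: this step lies inside that span. A small median move, +0.3 kcal/mol: what counts on a next step of this class computed alike is the allowance, 0.6 kcal/mol around the barrier at B3LYP-D3(BJ)/def2-SVP with the median added: it held in eight of ten or more of these steps. This step's own sum, 8.5 kcal/mol, misses its barrier at B3LYP-D3(BJ)/def2-TZVP by 0.2 kcal/mol: within the allowance; taken as it is, the barrier at B3LYP-D3(BJ)/def2-SVP misses that at B3LYP-D3(BJ)/def2-TZVP by 0.1 kcal/mol; this step is itself among the 193 steps counted.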